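Two bonds have to break in `C[Si](C)(C)[C:9]1=[C:8](C(F)(F)F)[O:6][C:7](=[O:5])[C:1]1=O>>C[Si](C)(C)[C:9]([C:8](C(F)(F)F)=[O:6])=[C:1]=O.[C-:7]#[O+:5]`: O6-C7 and C7-C1. The other changes are changes of bond order. C7-O5 rises to a triple bond, as carbon monoxide is drawn. O6-C8 rises to a double bond, C1-C9 rises to a double bond, and C9-C8 drops to a single bond. The reactant is a five-membered ring with a trimethylsilyl group on C9 and a trifluoromethyl group on C8. In the product, C1 keeps its oxygen and is the ketene carbon bonded to C9, while C8 is the ketone carbon that bears the trifluoromethyl group. The step drawn here, read from left to right, is a loss of carbon monoxide from a furan-2,3-dione to an alpha-oxoketene.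

The saddle point and the minima on both sides were optimised at B3LYP-D3(BJ)/def2-SVP, in the gas phase. How high is the barrier at that level, and by how much does the number differ at other levels? What separates the two sides of the step at each of them? Energies are given in electronic energy at B3LYP-D3(BJ)/def2-SVP in the gas phase, unless something else is named, and a barrier is counted from the reactant at its lowest located minimum.

Four further levels are single points on those geometries. The first of them changes the basis set alone, and going from B3LYP-D3(BJ)/def2-SVP to B3LYP-D3(BJ)/def2-TZVP//B3LYP-D3(BJ)/def2-SVP, in electronic energy in the gas phase, lowers the barrier, counted from the reactant at its lowest located minimum, by 3.3 kcal/mol. Two levels then bring in another functional, and going from B3LYP-D3(BJ)/def2-SVP to M06-2X/6-311+G(d,p)//B3LYP-D3(BJ)/def2-SVP, in electronic energy in the gas phase, lowers the barrier, counted from the reactant at its lowest located minimum, by 1.2 kcal/mol. With the second of this pair, going from B3LYP-D3(BJ)/def2-SVP to M06-2X/def2-TZVP//B3LYP-D3(BJ)/def2-SVP, in electronic energy in the gas phase, moves the barrier, counted from the reactant at its lowest located minimum, by 0.1 kcal/mol, which counts as about the same. The last level returns to the basis set of the geometry's own level with a third functional, and going from B3LYP-D3(BJ)/def2-SVP to ωB97X-D/def2-SVP//B3LYP-D3(BJ)/def2-SVP, in electronic energy in the gas phase, raises the barrier, counted from the reactant at its lowest located minimum, by 5.4 kcal/mol.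

How high, then, is the barrier itself at each level? In the same order, with the saddle point and the minima on both sides kept as optimised at B3LYP-D3(BJ)/def2-SVP, the barrier in electronic energy above the reactant at its lowest located minimum in the gas phase comes to 25.7 kcal/mol at B3LYP-D3(BJ)/def2-SVP, 22.4 kcal/mol at B3LYP-D3(BJ)/def2-TZVP, 24.5 kcal/mol at M06-2X/6-311+G(d,p), 25.6 kcal/mol at M06-2X/def2-TZVP and 31.1 kcal/mol at ωB97X-D/def2-SVP.

The step ends in two molecules, the alpha-oxoketene and carbon monoxide. What lies between these two, relaxed and apart, and the reactant? At the starting level, the calculation gives a reaction energy of 10.4 kcal/mol in electronic energy between the separate, relaxed molecules of the two sides at B3LYP-D3(BJ)/def2-SVP in the gas phase. The change of basis set brings a reaction energy of 1.9 kcal/mol in electronic energy between the separate, relaxed molecules of the two sides at B3LYP-D3(BJ)/def2-TZVP//B3LYP-D3(BJ)/def2-SVP in the gas phase. The pair of levels after it gives a reaction energy of 1.7 kcal/mol in electronic energy between the separate, relaxed molecules of the two sides at M06-2X/6-311+G(d,p)//B3LYP-D3(BJ)/def2-SVP in the gas phase and a reaction energy of 2.3 kcal/mol in electronic energy between the separate, relaxed molecules of the two sides at M06-2X/def2-TZVP//B3LYP-D3(BJ)/def2-SVP in the gas phase. The remaining level closes the series with a reaction energy of 12.3 kcal/mol in electronic energy between the separate, relaxed molecules of the two sides at ωB97X-D/def2-SVP//B3LYP-D3(BJ)/def2-SVP in the gas phase.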